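Let us put on the board what the forecaster could see, and what not. It had the two drawn structures, `C[C:9](=[O:4])C[NH:6][OH:7]` on the left and `CC(O)CN=O` on the right, the bonds that change, the level and the medium. It had no energy, no length and no bond order from the calculation.

We read the drawing ourselves. The ketone carbon C9 is joined through a methylene group to N6, and N6 carries H6 and the hydroxyl oxygen O7, which carries H7. On the product side the former H6 sits on C9 and the former H7 sits on O4. Two bonds form, C9-H6 and O4-H7, and two bonds break, N6-H6 and O7-H7. The bond N6-O7 rises to a double bond, and C9-O4 drops to a single bond. The reacting atoms form a ring of six atoms at the saddle point.

Now the forecast. The forecaster pictured a double hydrogen transfer in one go, with H6 moving like a hydride and H7 moving as a proton. The forecaster judged the move of H6 from nitrogen to carbon to be the demanding part, and it reasoned that this donor should give up a hydride only reluctantly. The forecaster thought that cyclic transfers of this type carry a typical range of barriers, and it expected this one on the upper side of that range. The forecaster expected the new bond to carbon to be still long at the top of the path, since it thought this component would develop late. The proton between the two oxygens should be easy to move, the forecaster reasoned, and it expected a bridge close to symmetric. The forecaster thought the nitroso product would lie rather high in energy, so it expected a central transition state.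

We turn to the optimised saddle point and begin with the hydrogen bound for carbon. There we find C9-H6 measuring 1.46 Å at the transition state, against C9-H6 measuring 1.11 Å at the product end of the path. The blind forecast of 1.35 Å for C9-H6 at the transition state is 0.11 Å shorter than the calculated value and counts as a hit. Next comes the hydroxyl hydrogen, which starts with O7-H7 measuring 0.98 Å at the reactant end of the path; the saddle point shows O7-H7 measuring 1.77 Å at the transition state. For this bond, the forecast of 1.15 Å for O7-H7 is 0.62 Å shorter than the calculated value. Its new partner is already close, with O4-H7 measuring 1.00 Å.

How high is the climb? A word on conventions: the level is B3LYP-D3(BJ)/def2-SVP in the gas phase and the energies are given in electronic energy, unless something else is named; a barrier is counted from the minimum at the reactant end of the path. The calculation gives a barrier in electronic energy above the minimum at the reactant end of the path at B3LYP-D3(BJ)/def2-SVP in the gas phase that comes to 52.8 kcal/mol. The blind forecast of 36.0 kcal/mol for the barrier in electronic energy above the minimum at the reactant end of the path at B3LYP-D3(BJ)/def2-SVP in the gas phase lies 16.8 kcal/mol under the calculated value. The two ends of the path are separated by a reaction energy in electronic energy between the minima at the two ends of the path at B3LYP-D3(BJ)/def2-SVP in the gas phase that comes to 16.0 kcal/mol.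

How far have the bonds come at the top? For the bookkeeping, the charges are IAO charges and the bond orders are of Wiberg's kind, in the IAO basis. For the proton we note that O7-H7 stands at 91% of its change in bond order at the transition state and O4-H7 stands at 90% of its change in bond order. For the other hydrogen, N6-H6 stands at 46% of its change in bond order and C9-H6 stands at 39% of its change in bond order. Over the set, the four forming and breaking bonds have made 66% of their change in bond order on average. On where the saddle point sits: the blind forecast that the transition state would be central does not hold: this is a late transition state.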